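`C[C:2]([CH:6]=[CH2:5])=[CH2:8].O=C[C:1](Cl)=[CH2:4]`

Notes on one swap, for later. Both reactions use the same partner, `[CH2:4]=[C:1](Cl)C=O`: C1 carries the chlorine and the aldehyde group, and C4 is its methylene end, doubly bonded to C1. Both also use a diene with the same four-carbon chain, C8, C2, C6 and C5 in a row, with double bonds at C2-C8 and C5-C6. The bond changes are shared as well: C5-C4 forms, C8-C1 forms, C6-C2 rises to a double bond, and C5-C6, C2-C8 and C4-C1 each drop to a single bond. A six-membered ring closes.

What differs is one group on C2: methyl in `[CH2:5]=[CH:6][C:2](=[CH2:8])C`, fluoro in `[CH2:5]=[CH:6][C:2](=[CH2:8])F`. C2 takes on no new bond, though both its carbon-carbon bonds in the chain change order. Its neighbour C8 gains one, C8-C1. C5 gains the other, C5-C4, and sits two bonds away from C2, by way of C6. So what does the swap do to the barrier? Does it reach C8-C1, the new bond next to the group, or also C5-C4, two bonds off? And does the place where the step ends move?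

A word on energies: barriers are counted from the separated molecules; unless something else is named they are given in electronic energy, in the gas phase, at ωB97M-V/def2-TZVP//B3LYP-D3(BJ)/def2-SVP. Now the swap itself: from the methyl member to the fluoro member the barrier in electronic energy above the separated molecules at ωB97M-V/def2-TZVP//B3LYP-D3(BJ)/def2-SVP in the gas phase goes up by 1.2 kcal/mol, from 16.8 kcal/mol to 18.0 kcal/mol.

On to the transition states, one member beside the other. In each, the reacting atoms form a ring of six atoms; the approach is exo, and the aldehyde's carbonyl group is s-cis to the C4-C1 double bond. Bond orders are Wiberg bond orders in the IAO basis, at B3LYP-D3(BJ)/def2-SVP. The group stands next to C8. The bond to ask about now is C8-C1: how long is it at each saddle point? C8-C1 at the transition state of the methyl member, 2.63 Å, is shorter than that bond at the transition state of the fluoro member, 2.67 Å. Then C5-C4, at the other end of the chain, and the progress of the two new bonds. The two members are about the same in the C5-C4 distance, the mean share of their change in bond order that the two forming bonds have made and the synchronicity, all at the transition state.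

Which of the two new bonds has come further within each member? At the transition state of the methyl member, C5-C4 is further along than C8-C1, with C5-C4 at 2.01 Å and C8-C1 at 2.63 Å at the transition state of the methyl member. At the transition state of the fluoro member, C5-C4 is further along than C8-C1, with C5-C4 at 1.99 Å and C8-C1 at 2.67 Å at the transition state of the fluoro member. Where along the path does the saddle point lie? The transition state is early in both members.

In both products the group stays on C2, and C6-C2 is the double bond of the ring. How does the step end, in energy? The reaction energy in electronic energy between the separate, relaxed molecules of the two sides at ωB97M-V/def2-TZVP//B3LYP-D3(BJ)/def2-SVP in the gas phase for the methyl member, -49.3 kcal/mol, and that for the fluoro member, -48.3 kcal/mol, are about the same.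

Last entry for this pair: the barrier in electronic energy above the separated molecules at B3LYP-D3(BJ)/def2-SVP in the gas phase for the methyl member, 8.9 kcal/mol, is lower than that for the fluoro member, 10.4 kcal/mol.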